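What sits on the reacting atoms, straight from the drawing: `C[C@@H](CN[C@@H]1COc2ccccc2SC1)CSc1cccc(C(N)=O)[c:5]1[O-:2].[CH3:7][Cl:4]>>C[C@@H](CN[C@@H]1COc2ccccc2SC1)CSc1cccc(C(N)=O)[c:5]1[O:2][CH3:7].[Cl-:4]`. O2 sits on ring carbon C5 and carries the formal negative charge. Two ring carbons flank C5: one bears the amide group, the other the sulfur of the side chain. The far end of that chain holds a secondary amine on a seven-membered ring with one oxygen and one sulfur in it. C7 is a methyl carbon bonded to Cl4. On the product side, O2-C7 is a new bond, C7-Cl4 is lost, and Cl4 stands alone as an anion.

The step is a halide displacement at carbon by an aryloxide.

How high is the barrier of this step? And which barrier: in which kind of energy, and counted from where?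

Convention for these notes: gas-phase electronic energy is meant, counted from the separate molecules, unless noted. The origin of structures and energies is OrbMol v2 (a neural network potential). The calculation gives the step a barrier that comes to 15.6 kcal/mol in electronic energy above the separated molecules. The path was followed from one initial conformer.

Next, the kind of energy. The treatment of low modes after Grimme gives each vibration an entropy between that of a harmonic oscillator and that of a free rotor, closer to the rotor the softer the vibration, while zero-point energy and enthalpy stay harmonic. In free energy (low modes treated after Grimme, 298 K, 1 atm), the barrier from the separated molecules lies 12.6 kcal/mol higher than in electronic energy. Computed that way, the step has a barrier that comes to 28.2 kcal/mol in free energy above the separate molecules.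

Now the zero. From where is the barrier counted, with two partners on the left? They can be taken apart, or as the bound pair they form. On that second count the step has a barrier that comes to 23.8 kcal/mol in electronic energy above the complex of the two partners. From the complex of both partners the electronic barrier is 8.2 kcal/mol higher than from the separated molecules. The free-energy counterpart is a barrier that comes to 24.8 kcal/mol in free energy above the complex of both partners. The potential stands in for ωB97M-V with def2-TZVPD.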